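`c1csc([C:9]#[N+:5][O-:7])c1.C/[CH:8]=[CH:2]\CC#N`

C9, the carbon of the nitrile oxide, carries a thiophene ring through that ring's carbon next to sulfur. C9 is triply bonded to N5, which bears a formal positive charge and is joined to O7, which bears a formal negative charge. The alkene has two different ends. C8 carries a methyl group and one hydrogen. C2 carries one hydrogen and a methylene group, and that methylene group holds the cyano group, so the cyano carbon stands two bonds from C2. The thiophene ring and the cyano group both reappear unaltered in the drawn product.

Written out with its labels, the step is `c1csc([C:9]#[N+:5][O-:7])c1.C/[CH:8]=[CH:2]\CC#N>>C[C@@H:8]1[O:7][N:5]=[C:9](c2cccs2)[C@@H:2]1CC#N`. The step drawn here, read from left to right, is a 1,3-dipolar cycloaddition of a nitrile oxide to an alkene.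

Two bonds form, C9-C2 and O7-C8. C2-C8 drops to a single bond. C9-N5, a triple bond on the left, stands as a double bond on the right. In the drawn product a five-membered ring holds O7, N5, C9, C2 and C8, with the thiophene ring on C9, the cyanomethyl group on C2 and the methyl group on C8. The oxygen end of the three-atom unit is joined to the methyl-bearing carbon, and the thiophene-bearing carbon is joined to the carbon with the cyanomethyl group.

What remains open is the height of the path and the position of its transition state. For what comes next, the level is B3LYP-D3(BJ)/def2-SVP in the gas phase, the energies are given in electronic energy and a barrier is counted from the complex of the two partners, unless something else is named. The charges are IAO charges and the bond orders are of Wiberg's kind, in the IAO basis.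

Along the path, the atom pairs to watch are C9 with C2 and O7 with C8. 24% of the way along the stretch of the path in which the bonds change, the electronic energy at B3LYP-D3(BJ)/def2-SVP in the gas phase lies 14.8 kcal/mol above the complex of the two partners; C9-C2 measures 2.33 Å (bond order 0.18), O7-C8 measures 2.36 Å (0.15).

Where does the transition state lie? 34% of the stretch of the path in which the bonds change lies before the transition state. How high is that transition state? The climb to it amounts to a barrier that comes to 15.7 kcal/mol in electronic energy above the complex of the two partners at B3LYP-D3(BJ)/def2-SVP in the gas phase. Beside it stands a barrier that comes to 17.9 kcal/mol in electronic energy above the complex of the two partners at ωB97M-V/def2-TZVP//B3LYP-D3(BJ)/def2-SVP in the gas phase. How far have the forming bonds come at the transition state? At the transition state the two forming bonds stand, on average, at 28% of their change in bond order; under 40% counts as early and over 60% as late, so it is early; the per cent of the stretch measures something else, the place on the way. Along the path the bonds change in one stage.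

Now C9 with C2 and O7 with C8 once more, beyond the transition state. 77% of the way along the stretch of the path in which the bonds change, the electronic energy at B3LYP-D3(BJ)/def2-SVP in the gas phase lies 7.9 kcal/mol below the complex of the two partners; C9-C2 measures 1.71 Å (bond order 0.84), O7-C8 measures 1.87 Å (0.67). From the point at 77% of that stretch the energy has 28.3 kcal/mol yet to fall to the minimum at the product end of the path. The step has a -36.2 kcal/mol reaction energy in electronic energy between the minima at the two ends of the path at B3LYP-D3(BJ)/def2-SVP in the gas phase. This step's reaction energy is better taken from ωB97M-V/def2-TZVP, which on the same geometries gives -45.6 kcal/mol.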